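I start with the drawing: `C[Si](C)(C)C/[CH:2]=[CH:8]/[CH2:9][S:6][C:7]#[N:3]>>C[Si](C)(C)C[C@@H:2]([CH:8]=[CH2:9])[N:3]=[C:7]=[S:6]`. On the left, C2 carries a trimethylsilylmethyl group and is double-bonded to C8. C8 is joined to C9, a methylene end. C9 holds S6, and S6 holds the cyano group, made of C7 and N3. On the right, C2 keeps the silicon-bearing group, and it now holds N3 as well as a vinyl group made of C8 and C9. N3, C7 and S6 stand in a row as an isothiocyanate.

I write the bond changes down one at a time. N3-C2 forms. S6-C9 breaks. C9-C8 rises to a double bond. C8-C2 drops to a single bond. C7-S6 rises to a double bond. N3-C7 is drawn triple on the left and double on the right.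

As drawn, from left to right, this step is a [3,3]-sigmatropic rearrangement of an allylic cyanate or thiocyanate to an isocyanate or isothiocyanate. At the saddle point the reacting atoms form a ring of six atoms: N3, C2, C8, C9, S6 and C7.

That settles the connectivity, and now I need energies. How high is the barrier? What separates reactant from product? How far does each number shift from level to level?

The saddle point and the minima on both sides were optimised at B3LYP-D3(BJ)/def2-SVP. Every other level is a single point on those geometries. The level here is B3LYP-D3(BJ)/def2-SVP in the gas phase and the kind of energy electronic energy, save where another is named; a barrier is measured from the reactant at its lowest located minimum.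

I begin with the geometries' own level. For the climb, the calculation gives a barrier above the reactant at its lowest located minimum, in electronic energy at B3LYP-D3(BJ)/def2-SVP in the gas phase that comes to 17.8 kcal/mol. For the whole step I have a reaction energy between the reactant and the product, each at its lowest located minimum, in electronic energy at B3LYP-D3(BJ)/def2-SVP in the gas phase that comes to -7.1 kcal/mol.

Now I take the next level, as a single point. For the climb, this yields a barrier above the reactant at its lowest located minimum, in electronic energy at B3LYP/6-31G(d)//B3LYP-D3(BJ)/def2-SVP in the gas phase that comes to 17.3 kcal/mol. From reactant to product I note a reaction energy between the reactant and the product, each at its lowest located minimum, in electronic energy at B3LYP/6-31G(d)//B3LYP-D3(BJ)/def2-SVP in the gas phase that comes to -4.7 kcal/mol. How far is that barrier from my starting value? From B3LYP-D3(BJ)/def2-SVP to B3LYP/6-31G(d)//B3LYP-D3(BJ)/def2-SVP the barrier, counted from the reactant at its lowest located minimum, moves by 0.5 kcal/mol, which counts as about the same; both barriers are in electronic energy in the gas phase.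

Another level remains, again as a single point. Here I find a barrier above the reactant at its lowest located minimum, in electronic energy at M06-2X/6-311+G(d,p)//B3LYP-D3(BJ)/def2-SVP in the gas phase that comes to 23.9 kcal/mol. For the whole step I write down a reaction energy between the reactant and the product, each at its lowest located minimum, in electronic energy at M06-2X/6-311+G(d,p)//B3LYP-D3(BJ)/def2-SVP in the gas phase that comes to -2.7 kcal/mol. I check this barrier against my starting value too. From B3LYP-D3(BJ)/def2-SVP to M06-2X/6-311+G(d,p)//B3LYP-D3(BJ)/def2-SVP the barrier, counted from the reactant at its lowest located minimum, rises by 6.1 kcal/mol; both barriers are in electronic energy in the gas phase.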